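`[CH:7]#[N+:2][O-:9].C=CC(=O)OC[CH:5]=[CH2:4]`

I start with the ring. Five atoms take part: C7, N2 and O9 from one partner, C4 and C5 from the other. At the transition state the reacting atoms form a ring of five atoms, and I want to see how it closes.

The three-atom partner is `[CH:7]#[N+:2][O-:9]`. C7 carries one hydrogen and is drawn with a triple bond to N2. N2 bears the formal positive charge, O9 the formal negative one. The other partner is `C=CC(=O)OC[CH:5]=[CH2:4]`. It has two alkene groups. One is joined to the carbonyl carbon of the ester group. The other is the allyl alkene on the oxygen side, and that one carries the labels C4 and C5. C4 is the terminal methylene end. C5 is the inner carbon, joined to the methylene group that leads to the ester oxygen.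

The product is `C=CC(=O)OC[C@H:5]1[O:9][N:2]=[CH:7][CH2:4]1`. I read the changes off it. C7-C4 forms. O9-C5 forms. C7-N2 drops to a double bond. C4-C5 drops to a single bond. The acrylate alkene is drawn unchanged. C5 becomes a stereocentre in the new ring.

Now my questions. Where do C7 and C4, and O9 and C5, stand at the start of the stretch in which the bonds change? How high is the barrier? Where on the path does the transition state lie? Does the path have one stage or several? Where do the two new bonds stand at the product end?

I need conventions to go on. For bond orders, the bond orders are of Wiberg's kind, in the IAO basis. For energies, unless something else is named, an energy here is an electronic energy at B3LYP-D3(BJ)/def2-SVP in the gas phase, and a barrier is counted from the complex of the two partners.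

I begin at the reactant end and look at the two gaps across which the ring must close. In the calculation, at 4% of the stretch of the path in which the bonds change the electronic energy at B3LYP-D3(BJ)/def2-SVP in the gas phase is 7.0 kcal/mol above the complex of the two partners, with C7-C4 at 2.56 Å (bond order 0.07), O9-C5 at 2.60 Å (0.06).

Next I look for the top of the path. The computed path has an 11.5 kcal/mol barrier in electronic energy above the complex of the two partners at B3LYP-D3(BJ)/def2-SVP in the gas phase. Single-point energies on the same geometries give a 15.1 kcal/mol barrier in electronic energy above the complex of the two partners at ωB97M-V/def2-TZVP//B3LYP-D3(BJ)/def2-SVP in the gas phase.

Where is that top? On the computed path, the transition state comes at 29% of the stretch of the path in which the bonds change. As for its character, judged by how far the bond changes have come, the transition state is early.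

Then the question of stages. Along the path the bonds change in one stage.

For each new bond I ask where its midpoint of change lies. For the carbon-carbon bond, C7-C4 is half changed at 41% of the stretch of the path in which the bonds change. For the oxygen-carbon bond, O9-C5 is half changed at 55% of that stretch.

I move on to the product end. There I look at the same two contacts, now sides of the ring. In the optimised path, at 99% of the stretch of the path in which the bonds change the electronic energy at B3LYP-D3(BJ)/def2-SVP in the gas phase is 34.5 kcal/mol below the complex of the two partners, with C7-C4 at 1.52 Å (bond order 0.99), O9-C5 at 1.63 Å (0.84).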